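On seeing `C/[CH:9]=[CH:1]\[C:7](C)=[N:6]\C` and `C[C:7]1=[CH:1][C@H:9](C)[N:6]1C`, the forecaster thought of a ring closure along a conjugated chain of four atoms. That chain can be read off the drawing: N6 is doubly bonded to C7, C7 is singly bonded to C1, and C1 is doubly bonded to C9. N6, C7 and C9 each carry a methyl group. In the product N6 and C9 are joined, so the open chain has become a ring of four atoms made of N6, C9, C1 and C7. In the same step C7-N6 drops to a single bond, C7-C1 rises to a double bond, and C1-C9 drops to a single bond.

The forecaster reasoned that a conjugated chain would be traded for a small ring with only one double bond left. It reasoned that the product should therefore be much less stable than the open chain. The forecaster concluded that the transition state would lie toward the product side, and it pictured the new bond as already substantially developed there. The chain was expected to be bent into a near-ring shape at that point. The forecaster thought that the three methyl groups would get in each other's way as the termini approach, and that this would add something to the barrier. The methyl group on C9 was expected to turn out of its place at a slight cost. The forecaster assumed that the lone pair on nitrogen would give no meaningful help, so it expected a barrier somewhat above that of the all-carbon analogue.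

The calculation locates one saddle point for the closure, in which the reacting atoms form a ring of four atoms, and it has a single imaginary frequency of 551i cm-1. The geometry comes up at once, and the optimised structure has C9-N6 at 2.08 Å at the transition state. The forecast of 2.10 Å for C9-N6 was 0.02 Å too long, which counts as a hit. For reference, the closed ring shows C9-N6 at 1.51 Å at the product end of the path.

The height of the saddle point needs a convention: energies are given in electronic energy at ωB97M-V/def2-TZVP//B3LYP-D3(BJ)/def2-SVP in the gas phase, unless something else is named, and a barrier is counted from the minimum at the reactant end of the path. The climb from the open chain comes out as a 46.2 kcal/mol barrier in electronic energy above the minimum at the reactant end of the path at ωB97M-V/def2-TZVP//B3LYP-D3(BJ)/def2-SVP in the gas phase. On this quantity, the blind forecast of 39.0 kcal/mol for the barrier in electronic energy above the minimum at the reactant end of the path at ωB97M-V/def2-TZVP//B3LYP-D3(BJ)/def2-SVP in the gas phase was 7.2 kcal/mol too low. The closure itself has a 13.1 kcal/mol reaction energy in electronic energy between the minima at the two ends of the path at ωB97M-V/def2-TZVP//B3LYP-D3(BJ)/def2-SVP in the gas phase.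

What remains is how the bonding is distributed at the saddle point. A definition is needed here: by bond order is meant the Wiberg bond order in the IAO basis, by charge the IAO charge, at B3LYP-D3(BJ)/def2-SVP. The new contact shows a bond order of 0.52 for C9-N6 at the transition state, and C9-N6 has made 50% of its change in bond order. Around the ring, the computed values are a bond order of 1.42 for C7-N6, a bond order of 1.44 for C7-C1 and a bond order of 1.32 for C1-C9. As to the course of these changes, along the path the bonds change in one stage. Regarding the place of the saddle point on the path, the blind forecast that the transition state would be late does not hold: the transition state is central.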